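Study notes on one step, structures first: `CCC(=O)[C:6]1=[CH:3][CH2:9][C:2](=O)[O:7][C@@H:5]1C>>CCC(=O)/[C:6]([CH:3]=[CH2:9])=[CH:5]\C.O=[C:2]=[O:7]`.

The starting ring has six atoms, in the order C6, C3, C9, C2, O7, C5. C6 carries the propanoyl group, a ketone carbonyl bearing an ethyl group, and shares the ring double bond with C3. C3 has one hydrogen. C9 is a plain methylene between C3 and the ring carbonyl carbon C2. O7 links C2 to C5, and C5 carries a methyl group and one hydrogen and is the drawn stereocentre. The ketone therefore stands on one end of the ring double bond, the methyl group on the next ring carbon, and the carbonyl carbon one methylene away from the double bond.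

Now compare the two sides. C9-C2 breaks and C5-O7 breaks. C9-C3 rises to a double bond, C6-C5 rises to a double bond, O7-C2 rises to a double bond, and C3-C6 drops to a single bond. C2 and O7 leave with the carbonyl oxygen as `O=C=O`. What stays is the open chain `[CH2:9]=[CH:3]/[C:6](=[CH:5]/C)C(=O)CC`, still with the propanoyl group on C6 and the methyl group on C5.

As drawn, from left to right, this step is a retro-hetero-Diels-Alder loss of carbon dioxide from a 3,6-dihydro-2-pyranone to a diene.

The saddle point and the minima on both sides were optimised at B3LYP-D3(BJ)/def2-SVP, and every other level here is a single point on those geometries. Open questions for me: how high is the barrier at each level, how far is each level from the number at the geometry's own level, and what does the reaction energy come to? In these notes the shifts come before the barriers. Energies are given in electronic energy at B3LYP-D3(BJ)/def2-SVP in the gas phase, unless something else is named, and a barrier is counted from the reactant at its lowest located minimum.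

Start with the first shift. Set against B3LYP-D3(BJ)/def2-SVP, B3LYP/6-31G(d)//B3LYP-D3(BJ)/def2-SVP moves the barrier, counted from the reactant at its lowest located minimum, by 0.0 kcal/mol, which counts as about the same, both in electronic energy in the gas phase.

Next, the dispersion term on its own. At B3LYP-D3(BJ)/def2-SVP, in electronic energy, the D3(BJ) dispersion term moves the barrier, counted from the reactant at its lowest located minimum, by 0.4 kcal/mol, which counts as about the same.

Now another single point. Set against B3LYP-D3(BJ)/def2-SVP, M06-2X/6-31G(d)//B3LYP-D3(BJ)/def2-SVP raises the barrier, counted from the reactant at its lowest located minimum, by 8.8 kcal/mol, both in electronic energy in the gas phase.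

Then the next one. Set against B3LYP-D3(BJ)/def2-SVP, PBE0-D3(BJ)/def2-TZVP//B3LYP-D3(BJ)/def2-SVP raises the barrier, counted from the reactant at its lowest located minimum, by 2.7 kcal/mol, both in electronic energy in the gas phase.

Last, the final shift. Set against B3LYP-D3(BJ)/def2-SVP, ωB97M-V/def2-TZVP//B3LYP-D3(BJ)/def2-SVP raises the barrier, counted from the reactant at its lowest located minimum, by 5.6 kcal/mol, both in electronic energy in the gas phase.

Now the barriers themselves, for the ring shedding carbon dioxide. On the geometries optimised at B3LYP-D3(BJ)/def2-SVP, the saddle point's and those of the minima on both sides, the barrier in electronic energy above the reactant at its lowest located minimum in the gas phase comes to 38.5 kcal/mol at B3LYP-D3(BJ)/def2-SVP, 38.5 kcal/mol at B3LYP/6-31G(d), 38.9 kcal/mol at B3LYP/def2-SVP, 47.3 kcal/mol at M06-2X/6-31G(d), 41.2 kcal/mol at PBE0-D3(BJ)/def2-TZVP and 44.1 kcal/mol at ωB97M-V/def2-TZVP.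

The remaining question is the balance between the ring and the open chain plus carbon dioxide. For this step the calculation gives a reaction energy of 9.5 kcal/mol in electronic energy between the separate, relaxed molecules of the two sides at B3LYP-D3(BJ)/def2-SVP in the gas phase. Next comes a reaction energy of 5.9 kcal/mol in electronic energy between the separate, relaxed molecules of the two sides at B3LYP/6-31G(d)//B3LYP-D3(BJ)/def2-SVP in the gas phase. Beside that stands a reaction energy of 4.7 kcal/mol in electronic energy between the separate, relaxed molecules of the two sides at B3LYP/def2-SVP//B3LYP-D3(BJ)/def2-SVP in the gas phase. Then there is a reaction energy of 14.5 kcal/mol in electronic energy between the separate, relaxed molecules of the two sides at M06-2X/6-31G(d)//B3LYP-D3(BJ)/def2-SVP in the gas phase. The step also carries a reaction energy of 11.7 kcal/mol in electronic energy between the separate, relaxed molecules of the two sides at PBE0-D3(BJ)/def2-TZVP//B3LYP-D3(BJ)/def2-SVP in the gas phase. The final single point brings a reaction energy of 8.9 kcal/mol in electronic energy between the separate, relaxed molecules of the two sides at ωB97M-V/def2-TZVP//B3LYP-D3(BJ)/def2-SVP in the gas phase.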